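In `C[C:7](C)=[C:9]=O.Cl[C:3]#[CH:2]>>C[C:7]1(C)[C:9](=O)[CH:2]=[C:3]1Cl`, the bonds to be made are C7-C3 and C9-C2. As drawn, from left to right, this step is a [2+2] cycloaddition of a ketene with an alkyne to a cyclobutenone. The ketene has two methyl groups on C7, which is doubly bonded to C9, and C9 is in turn doubly bonded to the oxygen. The alkyne joins C2, bearing a hydrogen, to C3, bearing a chlorine, through a triple bond. C7-C9 drops to a single bond, and C2-C3 is drawn as a double bond in the product. The ring of the product has four carbon atoms, in the sequence C7, C9, C2, C3. In the product C7 has four carbon neighbours, and C9 is a carbonyl carbon. The structures are the gas-phase ones throughout, and a solvent model is laid on them in single-point calculations; barriers are told in electronic energy, at B3LYP-D3(BJ)/def2-SVP; a barrier is counted from the separated molecules. In the gas phase this step's barrier is 21.0 kcal/mol; in a conductor-like polarizable continuum model of acetonitrile it is 19.0 kcal/mol, a shift of -2.0 kcal/mol with the change of medium. Looking at all 80 counted steps of this class, the shift of the barrier has -1.7 kcal/mol as its median and -3.2 kcal/mol to -0.4 kcal/mol as the span of eight in ten; this step belongs to those counted and lies within that span. With a further step of the class in view, the barrier in the gas phase less 1.7 kcal/mol serves as the estimate of the one in the conductor-like model of acetonitrile, the margin being 1.5 kcal/mol, the span's greatest distance from the median; the margin is as wide as the shift scatters in the class and says nothing of a model's accuracy; at 1.5 kcal/mol the margin is over half of the median's 1.7 kcal/mol: the rule says which way the barrier shifts rather than how far. For the step at hand, 21.0 kcal/mol less 1.7 kcal/mol gives 19.3 kcal/mol; in the conductor-like model of acetonitrile the calculation finds 19.0 kcal/mol, a distance of 0.3 kcal/mol, inside the margin; with nothing taken off the gap would be 2.0 kcal/mol. B3LYP-D3(BJ)/def2-SVP puts this step's gas-phase barrier too low: on the same geometries ωB97M-V/def2-TZVP gives 29.7 kcal/mol.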